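The forecaster thought of a ring opening as soon as it saw `C=C1[C-:7](O)[C@@H:2](O)[N@@H+:5]1C`. I follow that line. The ring has four atoms. C7 carries the negative formal charge and a hydroxyl group. C2 sits next to it, with its own hydroxyl group, and is bonded to N5. N5 carries the positive formal charge and a methyl group. The product is `C=C(/[C:7](O)=[CH:2]\O)[NH:5]C`, an open chain with no formal charges.

What has to happen? N5-C2 breaks. C7-C2 rises to a double bond. That is the whole step as drawn.

Now the forecast. The forecaster reasoned that the lone pair on C7 would push into C7-C2 while the electrons of N5-C2 would stay on nitrogen. It reasoned that the two charges would cancel in the process, and that nothing in the medium would screen them beforehand. The forecaster expected a strong release of energy from that cancellation and from the opening of the ring. The forecaster argued, mistakenly, that the carbanion should already be aligned for the electron flow (its lone pair in fact points out of the plane of the ring, while N5-C2 lies in the ring). From this it expected a transition state on the reactant side of the path, with a stretch of the nitrogen-carbon bond that would be short. The barrier should then be small in the forecaster's view, since it would pay only for the start of the stretch.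

I turn to the calculation, geometry first. It starts with N5-C2 at 1.59 Å at the reactant end of the path. At the saddle point it gives N5-C2 at 1.95 Å at the transition state. As for the sequence, along the path the bonds change in one stage.

How far is the bond gone at that point? A word on conventions: the bond orders are of Wiberg's kind, in the IAO basis and the charges are IAO charges, at B3LYP-D3(BJ)/def2-SVP. The calculation gives N5-C2 with a bond order of 0.47 at the transition state, next to C7-C2 with a bond order of 1.16. On that scale, N5-C2 stands at 42% of its change in bond order.

And the charges? The nitrogen begins as N5 with a charge of -0.10 e at the reactant end of the path. At the saddle point the calculation has N5 with a charge of -0.23 e at the transition state. The carbon beside it begins as C2 with a charge of 0.19 e at the reactant end of the path. The saddle point shows C2 with a charge of 0.20 e at the transition state.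

Now the energies. For these, what follows is electronic energy at ωB97M-V/def2-TZVP on geometries from B3LYP-D3(BJ)/def2-SVP in the gas phase wherever nothing else is named, with each barrier counted from the minimum at the reactant end of the path. The calculation gives an 11.6 kcal/mol barrier in electronic energy above the minimum at the reactant end of the path at ωB97M-V/def2-TZVP//B3LYP-D3(BJ)/def2-SVP in the gas phase. For the whole step it gives a reaction energy of -51.1 kcal/mol in electronic energy between the minima at the two ends of the path at ωB97M-V/def2-TZVP//B3LYP-D3(BJ)/def2-SVP in the gas phase.

I go through the items one at a time. On the bond length: the blind forecast of 1.85 Å for N5-C2 at the transition state came out 0.10 Å too short, which counts as a hit. On the place of the saddle point: the blind forecast that the transition state would be early does not hold: the saddle point is central. On the barrier: the blind forecast of 6.0 kcal/mol for the barrier in electronic energy above the minimum at the reactant end of the path at ωB97M-V/def2-TZVP//B3LYP-D3(BJ)/def2-SVP in the gas phase came out 5.6 kcal/mol too low.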